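The forecaster thought first of a single rearrangement in which every change would have to be carried by one geometry. It reasoned that nothing in the molecule should let one event run apart from the others. The forecaster pictured a three-centre bridge for the migrating alkynyl carbon, and it pictured a small ring closing at the ether oxygen and a six-membered ring for the proton hop beside it. The forecaster judged the alkynyl group a reasonable migrating group, and it thought that the carbonyl carbon would readily accept it. Against this, the forecaster held that the ring closure would be costly and that a proton transfer between two neutral oxygens would cost energy by itself. A high barrier was therefore expected. For the proton, the forecaster expected a position roughly between the two oxygens, with both oxygen-hydrogen distances stretched to values close to one another. With many bonds supposedly part-made and part-broken in one geometry, and with little energy change expected overall, the forecaster concluded that the transition state should be central.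

The structures themselves can be read as follows. The reactant `C#[C:5][C@@H:1](C[OH:8])[CH:4]=[O:6]` carries on C1 an ethynyl group through C5, an aldehyde group through C4, and a hydroxymethyl group that holds O8 and H8. In the product `C#[C:5][C@H:4]([OH:6])[C@H:1]1C[O:8]1` the ethynyl group stands on C4, O6 bears the former H8 as a hydroxyl group, and O8 is bonded to C1 in a three-membered ring. Between the two pictures C4-C5, O8-C1 and O6-H8 form, while C1-C5 and O8-H8 break. The reacting atoms form a ring of six atoms at the transition state.

What does the geometry of the saddle point look like? The calculation gives 1.55 Å for C4-C5 and 1.99 Å for O8-C1 and 1.57 Å for O6-H8 and 2.00 Å for C1-C5 and 1.04 Å for O8-H8 at the transition state. For the migrating carbon the reference values are C1-C5 measuring 1.46 Å in the reactant as the data set optimised it and C4-C5 measuring 1.46 Å in the product as the data set optimised it. The saddle point has a single imaginary frequency of 609i cm-1.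

How far each bond has come requires a definition: by bond order is meant the Wiberg bond order in the IAO basis, by charge the IAO charge, at B3LYP-D3(BJ)/def2-SVP on the data set's geometries. On the carbon skeleton, C4-C5 stands at 81% of its change in bond order at the transition state, and C1-C5 stands at 75% of its change in bond order. On the ring closure, O8-C1 stands at 32% of its change in bond order. On the proton, O8-H8 stands at 23% of its change in bond order, and O6-H8 stands at 22% of its change in bond order. The guess that no event would run apart from the others did not hold: by bond order the alkynyl shift is well ahead of the ring closure and the proton transfer. The carbonyl bond is described by a C4-O6 bond order of 1.22. The calculation places -0.37 e on O6 in the reactant as the data set optimised it, and it places -0.64 e on O6 at the transition state. As an overall figure, the several forming and breaking bonds have made 47% of their change in bond order on average.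

For the energies a convention is needed: the level is ωB97X-D3/def2-TZVP in the gas phase and the energies are given in electronic energy, unless something else is named; a barrier is counted from the reactant as the data set optimised it. The energies at ωB97X-D3/def2-TZVP are those of the data set of Grambow, Pattanaik and Green; the set checked that the motion of the imaginary mode fits the bonds that change and reports no path followed down from the saddle point; bond orders, charges and any energy named at B3LYP-D3(BJ)/def2-SVP are ours, on the data set's geometries. The calculation gives an 81.0 kcal/mol barrier in electronic energy at ωB97X-D3/def2-TZVP in the gas phase (above the reactant as the data set optimised it). Between the two sides it gives a reaction energy of 22.1 kcal/mol in electronic energy at ωB97X-D3/def2-TZVP in the gas phase (between the two sides as the data set optimised them). At this level the calculation puts the product further uphill than the guess of little energy change implied. For the back reaction it gives a reverse barrier of 58.9 kcal/mol in electronic energy at ωB97X-D3/def2-TZVP in the gas phase (above the product as the data set optimised it).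

The verdicts can now be taken item by item. On the height of the barrier: the blind forecast of 55.0 kcal/mol for the barrier in electronic energy at ωB97X-D3/def2-TZVP in the gas phase (above the reactant as the data set optimised it) came out 26.0 kcal/mol too low. On the position of the saddle point: the blind forecast that the transition state would be central holds: the saddle point is central. On the distance of the proton to the accepting oxygen: the blind forecast of 1.25 Å for O6-H8 at the transition state came out 0.32 Å too short. On its distance to the oxygen that gives it up: the forecast of 1.20 Å for O8-H8 came out 0.16 Å too long.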